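Two bonds have to be made in `[CH2:1]=[S+:3][O-:6].C[C:8]#[C:2]c1ccc(C#N)cc1>>C[C:8]1=[C:2](c2ccc(C#N)cc2)[O:6][S:3][CH2:1]1`: C1-C8 and O6-C2. Nothing has to be broken outright. Let us read the atoms off the board. C1 is the methylene end of the sulfur partner, S3 is its sulfur and O6 its oxygen. On the alkyne, C8 carries the methyl group, and C2 carries the aryl ring with the cyano group. Once C1-C8 and O6-C2 stand, a ring runs through C1, C8, C2, O6 and S3. As drawn, C1-S3 drops to a single bond, and C8-C2 drops to a double bond.

The step drawn here, read from left to right, is a 1,3-dipolar cycloaddition of a sulfine (a thiocarbonyl oxide) to an alkyne.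

We locate the saddle point and the minima on both sides at B3LYP-D3(BJ)/def2-SVP, and every other level we use is a single point on those geometries. At the saddle point the reacting atoms form a ring of five atoms. What is open for us now? How far does the barrier of this one step differ from level to level, and how far does the reaction energy differ?

What follows is electronic energy at B3LYP-D3(BJ)/def2-SVP in the gas phase wherever nothing else is named, with each barrier counted from the complex of the two partners.

We take the other levels one at a time, one functional after another, and one basis set after another where a functional comes twice. Our first stop is this: set against B3LYP-D3(BJ)/def2-SVP, M06-2X/def2-TZVP//B3LYP-D3(BJ)/def2-SVP raises the barrier, counted from the complex of the two partners, by 6.7 kcal/mol, both in electronic energy in the gas phase. On the next line of the board, set against B3LYP-D3(BJ)/def2-SVP, PBE0-D3(BJ)/def2-TZVP//B3LYP-D3(BJ)/def2-SVP raises the barrier, counted from the complex of the two partners, by 1.8 kcal/mol, both in electronic energy in the gas phase. We write the third entry beneath it: set against B3LYP-D3(BJ)/def2-SVP, ωB97M-V/def2-TZVP//B3LYP-D3(BJ)/def2-SVP raises the barrier, counted from the complex of the two partners, by 7.5 kcal/mol, both in electronic energy in the gas phase. The last two levels share a functional and differ in basis set. For the first of them, set against B3LYP-D3(BJ)/def2-SVP, ωB97X-D/def2-SVP//B3LYP-D3(BJ)/def2-SVP raises the barrier, counted from the complex of the two partners, by 4.6 kcal/mol, both in electronic energy in the gas phase. For the second, set against B3LYP-D3(BJ)/def2-SVP, ωB97X-D/def2-TZVP//B3LYP-D3(BJ)/def2-SVP raises the barrier, counted from the complex of the two partners, by 7.7 kcal/mol, both in electronic energy in the gas phase.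

And the barriers themselves, in the same order of levels? The barrier in electronic energy above the complex of the two partners in the gas phase, always with the saddle point and the minima on both sides as optimised at B3LYP-D3(BJ)/def2-SVP, comes to 19.7 kcal/mol at B3LYP-D3(BJ)/def2-SVP, 26.4 kcal/mol at M06-2X/def2-TZVP, 21.6 kcal/mol at PBE0-D3(BJ)/def2-TZVP, 27.3 kcal/mol at ωB97M-V/def2-TZVP, 24.3 kcal/mol at ωB97X-D/def2-SVP and 27.5 kcal/mol at ωB97X-D/def2-TZVP.

Now we turn to the reaction energies, with the geometry's own level at the head of the row. The calculation opens with a -53.5 kcal/mol reaction energy in electronic energy between the minima at the two ends of the path at B3LYP-D3(BJ)/def2-SVP in the gas phase. Next on the board stands a -45.0 kcal/mol reaction energy in electronic energy between the minima at the two ends of the path at M06-2X/def2-TZVP//B3LYP-D3(BJ)/def2-SVP in the gas phase. We write beside it a -46.8 kcal/mol reaction energy in electronic energy between the minima at the two ends of the path at PBE0-D3(BJ)/def2-TZVP//B3LYP-D3(BJ)/def2-SVP in the gas phase. Then comes a -45.1 kcal/mol reaction energy in electronic energy between the minima at the two ends of the path at ωB97M-V/def2-TZVP//B3LYP-D3(BJ)/def2-SVP in the gas phase. The pair that shares a functional remains, and its first member gives a -59.5 kcal/mol reaction energy in electronic energy between the minima at the two ends of the path at ωB97X-D/def2-SVP//B3LYP-D3(BJ)/def2-SVP in the gas phase. The row closes with a -43.6 kcal/mol reaction energy in electronic energy between the minima at the two ends of the path at ωB97X-D/def2-TZVP//B3LYP-D3(BJ)/def2-SVP in the gas phase.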